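`CS(=O)(=O)n1[cH:8][cH:1][cH:4][cH:6]1` is a pyrrole with a methanesulfonyl group on its ring nitrogen. That nitrogen is bonded to C8 and C6, and the five-membered ring runs from C8 through C1 and C4 to C6. Each of these four ring carbons carries one hydrogen. `[O:2]=[CH:7]C1CCC1` is an aldehyde: the carbonyl carbon C7 bears one hydrogen, a double bond to O2 and a saturated, four-membered cyclobutyl ring. The reaction as drawn joins the two molecules: `CS(=O)(=O)n1[cH:8][cH:1][cH:4][cH:6]1.C1CC([CH:7]=[O:2])C1>>CS(=O)(=O)N1[C@H:8]2[CH:1]=[CH:4][C@@H:6]1[O:2][C@@H:7]2C1CCC1`. C8-C7 forms and C6-O2 forms, both in the same step. Within the pyrrole ring, C8-C1 and C4-C6 drop to single bonds and C1-C4 rises to a double bond, while C7-O2 drops to a single bond. The product is a bridged bicycle: the nitrogen links C8 and C6, C1 and C4 make up a two-carbon bridge, and C7 and O2 make up a second two-atom bridge. At the transition state the reacting atoms form a ring of six atoms.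

The fork lies at C7. Both paths make the same two bonds and go by their names, endo and exo, with the cyclobutyl ring as the reference group. The endo path ends in `CS(=O)(=O)N1[C@@H:6]2[CH:4]=[CH:1][C@H:8]1[C@@H:7](C1CCC1)[O:2]2` and the exo path in `CS(=O)(=O)N1[C@@H:6]2[CH:4]=[CH:1][C@H:8]1[C@H:7](C1CCC1)[O:2]2`; the two products differ in the configuration at C7 alone.

What might the cyclobutyl ring do to this choice? The forecaster reasoned that a saturated ring would offer no pi system to the diene. It would bring only its size to the endo arrangement, and the methanesulfonyl group should be able to rotate away on the exo side. The forecaster reasoned that a compact secondary alkyl group should keep the gap in bounds, and that the exo side would not be free of the sulfonyl group either. The forecaster expected that the exo path would have the lower barrier.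

Unless something else is named, an energy here is an electronic energy at ωB97M-V/def2-TZVP on geometries from B3LYP-D3(BJ)/def2-SVP in the gas phase and a barrier is counted from the separated molecules. The blind forecast that the exo path would have the lower barrier does not hold: the barrier in electronic energy above the separated molecules at ωB97M-V/def2-TZVP//B3LYP-D3(BJ)/def2-SVP in the gas phase on the endo path, 26.5 kcal/mol, is lower than that on the exo path, 29.7 kcal/mol. In the calculation, the barrier in electronic energy above the separated molecules at ωB97M-V/def2-TZVP//B3LYP-D3(BJ)/def2-SVP in the gas phase of the exo path lies 3.2 kcal/mol above that of the endo path. The endo path is favoured over the exo path, of the paths computed. As for the size of that separation, the blind forecast of 1.5 kcal/mol for the gap by which the exo path would lie below the other, both barriers taken in electronic energy above the separated molecules at ωB97M-V/def2-TZVP//B3LYP-D3(BJ)/def2-SVP in the gas phase, came out 4.7 kcal/mol too large.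

How far has each new bond come at the two transition states? Both C8-C7 and C6-O2 link one atom of the pyrrole ring to one atom of the former carbonyl group. For this question, the bond orders are of Wiberg's kind, in the IAO basis, at B3LYP-D3(BJ)/def2-SVP. At the endo transition state, C8-C7 is further along than C6-O2, and at the exo transition state, C8-C7 is further along than C6-O2. The two paths are about the same in the C8-C7 distance, the C6-O2 distance, the share of its change in bond order that C8-C7 has made and the share of its change in bond order that C6-O2 has made, all at the transition state.

At the end of each path stands one of the two bicyclic products, and the reaction energy in electronic energy between the separate, relaxed molecules of the two sides at ωB97M-V/def2-TZVP//B3LYP-D3(BJ)/def2-SVP in the gas phase on the endo path, 7.2 kcal/mol, and that on the exo path, 7.4 kcal/mol, are about the same. The barriers can also be read at the level used for the geometries: the barrier in electronic energy above the separated molecules at B3LYP-D3(BJ)/def2-SVP in the gas phase on the endo path, 24.5 kcal/mol, is lower than that on the exo path, 26.7 kcal/mol.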